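How high is the barrier for this step, and what does its transition state look like?

Let us begin with what the forecaster had in front of it: the structures, the bonds that change, the level and the medium, and none of the calculated numbers. The reaction as drawn is `O=C(C(F)(F)F)[C@H:8]1[CH:6]=[CH:7][CH2:9][CH:11]=[CH:5]1>>O=C(C(F)(F)F)[c:8]1[cH:6][cH:7][cH:9][cH:11][cH:5]1.[H][H]`. The step drawn here, read from left to right, is a loss of dihydrogen from a cyclohexa-1,4-diene to an arene.

Take a moment to read the structures. The ring has six carbon atoms. C8 carries H8 and the trifluoroacetyl group, and C9, across the ring, carries H9. H8-C8 and C9-H9 break, and H8-H9 forms. The carbon-carbon bonds of the ring change only in their order.

Now follow the forecaster's thinking, one guess at a time. The forecaster reasoned that the two hydrogens would leave in a single concerted move. It thought that the climb would come from stretching two carbon-hydrogen bonds before the new bond could take over. The forecaster argued that the carbonyl group on C8 should ease that climb compared with the bare ring. It judged that this help should stay limited for a pericyclic step with no such group on C9. The forecaster expected a barrier in keeping with all of this, and it committed to one figure.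

For the geometry, the forecaster pictured a compact forming bond. It expected H8-H9 to be already close to its final short length. The forecaster assumed that the hydrogen transfer would be roughly symmetric in its two breaking bonds. It expected H8-C8 to be stretched accordingly, and slightly the longer of the pair. The forecaster reasoned that the breaking bonds would still be far from broken while the forming bond would be nearly made. It concluded that the transition state should be central.

Turning to the calculation, energies are given in free energy (low modes after Grimme, 1 atm) at PBE0-D3(BJ)/def2-TZVP//B3LYP-D3(BJ)/def2-SVP in the gas phase, unless something else is named, and a barrier is counted from the minimum at the reactant end of the path. The transition state of this step carries a single imaginary frequency of 1524i cm-1. For your first question, the calculation places the step at a barrier in free energy (low modes after Grimme, 1 atm) above the minimum at the reactant end of the path at PBE0-D3(BJ)/def2-TZVP//B3LYP-D3(BJ)/def2-SVP in the gas phase that comes to 39.4 kcal/mol. The blind forecast of 42.0 kcal/mol for the barrier in free energy (low modes after Grimme, 1 atm) above the minimum at the reactant end of the path at PBE0-D3(BJ)/def2-TZVP//B3LYP-D3(BJ)/def2-SVP in the gas phase lies 2.6 kcal/mol over the calculated value. The step as a whole comes with a reaction energy in free energy (low modes after Grimme, 1 atm) between the minima at the two ends of the path at PBE0-D3(BJ)/def2-TZVP//B3LYP-D3(BJ)/def2-SVP in the gas phase that comes to -11.6 kcal/mol.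

Your second question needs the geometry, so let us go bond by bond. Take the new bond, with H8-H9 measuring 0.76 Å at the product end of the path and H8-H9 measuring 1.04 Å at the transition state. The forecast of 0.97 Å for H8-H9 is 0.07 Å shorter than the calculated value and counts as a hit. Now look at the bond at C8, with H8-C8 measuring 1.11 Å at the reactant end of the path and H8-C8 measuring 1.51 Å at the transition state. The forecast of 1.46 Å for H8-C8 is 0.05 Å shorter than the calculated value and counts as a hit. The bond at C9 shows C9-H9 measuring 1.11 Å at the reactant end of the path and C9-H9 measuring 1.46 Å at the transition state. C9-H9 at the transition state, 1.46 Å, is shorter than H8-C8, 1.51 Å.

Lengths are one measure, and bond orders are another. Here the charges are IAO charges and the bond orders are of Wiberg's kind, in the IAO basis, at B3LYP-D3(BJ)/def2-SVP. The three bonds to hydrogen show a bond order of 0.41 for H8-H9 at the transition state, a bond order of 0.44 for H8-C8 and a bond order of 0.48 for C9-H9. The bond order of H8-C8 at the transition state, 0.44, and that of C9-H9, 0.48, are about the same. Around the ring, the two bonds at C8 show a bond order of 1.15 for C8-C6 at the transition state and a bond order of 1.15 for C8-C5. The two bonds at C9 show a bond order of 1.17 for C7-C9 and a bond order of 1.17 for C9-C11. The two remaining ring bonds show a bond order of 1.73 for C6-C7 and a bond order of 1.74 for C11-C5.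

The two hydrogens can be followed by their charges as well. H8 goes with a charge of 0.16 e on H8 at the reactant end of the path and a charge of 0.06 e on H8 at the transition state. H9 goes with a charge of 0.14 e on H9 at the reactant end of the path and a charge of 0.04 e on H9 at the transition state.

Next, watch the motion across the transition state. Of the stretching of the three forming and breaking bonds in the imaginary mode, H8-H9 makes up 47%. Of the stretching of the three forming and breaking bonds in the imaginary mode, H8-C8 makes up 24%, while of the stretching of the three forming and breaking bonds in the imaginary mode, C9-H9 makes up 29%. As for the course of the reaction, along the path the bonds change in one stage, and along the path H8-C8 and C9-H9 change together.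

That leaves the position of the transition state on the path. H8-H9 has made 41% of its change in bond order at the transition state. H8-C8 has made 51% of its change in bond order, and C9-H9 has made 48% of its change in bond order. H8-C8 and C9-H9 are about equally far along at the transition state. By bond order, H8-H9 trails them both and falls short of the forecaster's guess that it would be nearly made. The three forming and breaking bonds have made 46% of their change in bond order on average at the transition state. The blind forecast that the transition state would be central holds: the saddle point is central.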